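The problem: an isopropyl group changes its place in `[H]/N=C\[N:1](N)[O:9][CH:6](C)C>>[H]/N=C\[N+:1](N)([O-:9])[CH:6](C)C`, and the task is to say what that costs and what the saddle point looks like. What follows is electronic energy at B3LYP-D3/TZVP in the gas phase wherever nothing else is named, with each barrier counted from the reactant as the data set optimised it on its own. The energies are the RGD1 data set's own, at B3LYP-D3/TZVP; the set assigned the saddle point to this reaction with a trained classifier and reports no path followed from it at a DFT level; bond orders and charges are ours, at B3LYP-D3(BJ)/def2-SVP on the data set's geometries. How high is the barrier, and which of the two changing bonds is further along at the transition state?

Begin with the drawn structures. In the reactant `[H]/N=C\[N:1](N)[O:9][CH:6](C)C`, the isopropyl carbon C6 hangs on the oxygen O9, and O9 is bonded to the nitrogen N1. N1 also carries an amino group and the carbon of the imine unit. In the product `[H]/N=C\[N+:1](N)([O-:9])[CH:6](C)C`, C6 sits on N1, which now has four neighbours and a formal positive charge, while O9 keeps only its bond to N1 and has a formal negative charge. Two bonds change. C6-N1 forms. C6-O9 breaks. The nitrogen-oxygen bond is drawn in both structures, so the three reacting atoms make a three-membered ring at the saddle point.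

What would one expect from that alone? The forecaster reasoned that a carbon shifting between two neighbouring atoms with lone pairs would be properly bonded to neither of them at the saddle point. It reasoned that C6 would take on the character of a cation, and that the nitrogen-oxygen unit would carry the negative charge. The forecaster thought that a secondary carbon should bear such a charge tolerably, and that the groups on N1 could spread some of it. The forecaster held that a charge-separated product should lie above the neutral reactant, and that the barrier would have to exceed that gap.

For the climb the calculation gives a 72.4 kcal/mol barrier in electronic energy at B3LYP-D3/TZVP in the gas phase (above the reactant as the data set optimised it on its own). On that number: the blind forecast of 48.0 kcal/mol for the barrier in electronic energy at B3LYP-D3/TZVP in the gas phase (above the reactant as the data set optimised it on its own) came out 24.4 kcal/mol too low. Between the two sides the calculation gives a reaction energy of 16.9 kcal/mol in electronic energy at B3LYP-D3/TZVP in the gas phase (between the molecules of the two sides, each as the data set optimised it on its own). For the way back that leaves a reverse barrier of 55.5 kcal/mol in electronic energy at B3LYP-D3/TZVP in the gas phase (above the product as the data set optimised it on its own).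

Now the geometry of the ring. The forecaster argued that C6 could not stand at a great distance from either atom, since N1 and O9 would stay bonded to each other. It expected the breaking bond to be the shorter of the two partial bonds.

The calculated saddle point shows C6-N1 at 1.99 Å and C6-O9 at 2.07 Å at the transition state. The guess that the breaking bond would be the shorter of the two did not hold. On the forming bond: the forecast of 2.05 Å for C6-N1 came out 0.06 Å too long, which counts as a hit. On the breaking bond: the forecast of 1.95 Å for C6-O9 came out 0.12 Å too short, which counts as a hit.

Distances to two different elements are awkward to set against each other, and bond orders serve here as a second measure. A word on terms: by bond order is meant the Wiberg bond order in the IAO basis, by charge the IAO charge, at B3LYP-D3(BJ)/def2-SVP on the data set's geometries. The calculation gives C6-N1 with a bond order of 0.37 at the transition state and C6-O9 with a bond order of 0.28. On how far each has come: C6-N1 stands at 42% of its change in bond order, and C6-O9 stands at 75% of its change in bond order. On the comparison asked for: at the transition state, C6-N1 is less advanced than C6-O9. On the position of the saddle point: the transition state is central.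

The charges speak to the question of a cation-like carbon. The calculation gives C6 with a charge of 0.17 e at the transition state, N1 with a charge of 0.09 e and O9 with a charge of -0.63 e.

Answer: a barrier of 72.4 kcal/mol in electronic energy at B3LYP-D3/TZVP in the gas phase (above the reactant as the data set optimised it on its own); C6-O9 further along than C6-N1 at the transition state.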